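`C[N:2](N)[C:6](=O)[C:4](C)(C)[C:3]#N`

N2 carries a methyl group and an amino group, and the carbonyl carbon C6 beside it is joined to C4, which carries two methyl groups and a cyano group: `C[N:2](N)[C:6](=O)[C:4](C)(C)[C:3]#N>>C[C:4](C)=[C:6]=O.C[N:2](N)[C:3]#N`. A carbon-nitrogen bond forms, a carbon-carbon bond breaks, a carbon-nitrogen bond breaks and a carbon-carbon single bond becomes a double bond: this step and the other members of its class, steps that start from one molecule, taken from two public data sets and computed anew, share this pattern of bonds. In the steps of one class the same bonds change and the same ones share an atom; the members have at most 10 non-hydrogen atoms.

The reactant is one open-chain molecule with no formal charge. Its four reacting atoms lie in a row, N2, C6, C4, C3, joined by three single bonds. C6 also holds a double bond to its oxygen. N2 holds no hydrogen of its own, and the hydrogens of the amino group sit on the neighbouring nitrogen. C4 holds no hydrogen either. C3 ends the chain and has a triple bond to a nitrogen. In the reactant, N2 and C3 stand at the two ends of the row with no bond between them. One new bond forms, N2-C3, and it closes the row at the saddle point, where the reacting atoms form a ring of four atoms. Two bonds break: C4-C3 and N2-C6. The one molecule comes apart into two. C4-C6 rises to a double bond, and with the oxygen on C6 that gives a ketene, with two double bonds in a row at C6. In the other product, N2 bears the cyano group beside its methyl and amino groups, in the place where the carbonyl carbon C6 stood.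

The geometries come from B3LYP-D3(BJ)/def2-SVP; the barriers, electronic energies in the gas phase, count from the minimum at the reactant end of the path. 81.7 kcal/mol at B3LYP/def2-SVP, 80.9 kcal/mol at B3LYP-D3(BJ)/def2-SVP: this step's barrier moves by -0.8 kcal/mol between the two. Of its class 419 steps are computed alike: for them that move has a median of -0.5 kcal/mol, and eight of ten lie between -1.5 kcal/mol and +0.1 kcal/mol: this step lies inside that span. In the median the class hardly moves, by -0.5 kcal/mol: what matters is the allowance; what carries over to a next step computed alike is the barrier at B3LYP/def2-SVP plus the class's median, with an allowance of 1.0 kcal/mol, as an estimate of the barrier at B3LYP-D3(BJ)/def2-SVP: in the class itself that held for eight of ten or more of the steps. On this step itself the barrier at B3LYP/def2-SVP lies 0.8 kcal/mol from the one at B3LYP-D3(BJ)/def2-SVP; the median added brings it to 81.2 kcal/mol, 0.3 kcal/mol away: within the allowance. This step belongs to the 419 steps counted.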